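The question: which bonds does the step `C[C:9](=[O:4])[CH:8]=[C:3]=[O:7].C[C:2]#[CH:10]>>C[c:9]1[o:4][cH:10][c:2](C)[c:3](=[O:7])[cH:8]1` make and break, and what stands at the reacting atoms? As drawn, from left to right, this step is a [4+2] cycloaddition of an alpha-oxoketene with an alkyne to a 4H-pyran-4-one. Two bonds have to be made, O4-C10 and C3-C2, and no bond breaks. O4 is the oxygen of the ketone carbonyl at C9, and C10 is the terminal carbon of the alkyne, which carries a hydrogen. C3 is the ketene carbon that bears O7, and C2 is the internal alkyne carbon, which bears a methyl group. In the drawn product, O4-C10 and C3-C2 close a six-membered ring of O4, C10, C2, C3, C8 and C9. O4-C9 drops to a single bond, C8-C3 drops to a single bond, and C9-C8 rises to a double bond. C10-C2, triple in the alkyne, is double in the product. C9 carries the second methyl group, and C8 a hydrogen. Nothing was optimised in a solvent model: the gas-phase geometries are kept, and the energy in such a model is computed on them as they are; barriers are told in electronic energy, at B3LYP-D3(BJ)/def2-SVP; barriers are heights above the separated molecules. For this step a barrier of 16.5 kcal/mol in the gas phase stands beside one of 20.1 kcal/mol in a conductor-like polarizable continuum model of acetonitrile, and the shift is +3.6 kcal/mol. In the class as counted, 277 steps, the same change of medium shifts the barrier by +2.6 kcal/mol in the median, and by +1.4 kcal/mol to +3.3 kcal/mol in eight of ten; this step, itself counted, lies above that span. When a further step of the class is taken up, the barrier in the conductor-like model of acetonitrile is estimated as the one in the gas phase plus 2.6 kcal/mol, in most cases within 1.2 kcal/mol (so far does the span reach from its median); the margin tells how well the one medium's barrier can stand in for the other's, nothing on the continuum model's accuracy. Carried out on this step, the rule gives 16.5 kcal/mol plus 2.6 kcal/mol, that is 19.1 kcal/mol; the barrier computed in the conductor-like model of acetonitrile is 20.1 kcal/mol, a distance of 1.0 kcal/mol, inside the margin; had nothing been added, 3.6 kcal/mol would lie between the two; a step past the span's end nearer the median may still be inside the margin, which goes by the longer side.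

How often such an estimate holds was counted on some computed cases of the class; for further cases it may hold less often.

This step's gas-phase barrier is better taken from ωB97M-V/def2-TZVP, which on the same geometries gives 25.0 kcal/mol.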